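`C[Se@@:1](=[O:4])[CH2:9][CH2:2]C(F)(F)C(F)(F)F`

Student: Between two kinds of calculation on the same geometries, how far apart do the barriers of this step stand, and what do I allow for on a next step of its class?

Tutor: Let us begin with the groups at the reacting atoms, as drawn. The selenium atom Se1 carries a methyl group, the oxygen O4 and the methylene carbon C9. Next to C9 stands C2, a second methylene carbon, which bears the hydrogen H2, another hydrogen and a pentafluoroethyl group. The reaction as drawn is `C[Se@@:1](=[O:4])[CH2:9][CH2:2]C(F)(F)C(F)(F)F>>C[Se:1][OH:4].FC(F)(F)C(F)(F)[CH:2]=[CH2:9]`. The step drawn here, read from left to right, is a selenoxide syn elimination.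

The left side is one molecule, `C[Se@@:1](=[O:4])[CH2:9][CH2:2]C(F)(F)C(F)(F)F`, with a defined configuration drawn at Se1. All five fluorine atoms stand beyond C2, on the two carbons of the pentafluoroethyl group, and neither C2 nor C9 bears one. The right side is two molecules. One bond forms and two break, and two others change their order. The hydrogen H2 passes from carbon to oxygen: H2-C2 breaks and H2-O4 forms. C9-Se1 breaks as well, which parts the carbon chain from the selenium. At the saddle point the reacting atoms Se1, O4, H2, C2 and C9 form a ring of five atoms. Se1-O4 drops to a single bond in the selenenic acid `C[Se:1][OH:4]`, where Se1 now bears the methyl group and O4, and O4 bears the former H2. C2-C9 rises to a double bond in the alkene `[CH2:9]=[CH:2]C(F)(F)C(F)(F)F`, where C9 is the methylene end and C2 bears the pentafluoroethyl group.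

Barriers from the reactant at its lowest located minimum, in electronic energy, in the gas phase, on geometries optimised at B3LYP-D3(BJ)/def2-SVP. This step's barrier reads 17.4 kcal/mol at B3LYP-D3(BJ)/def2-SVP and 20.7 kcal/mol at B3LYP-D3(BJ)/def2-TZVP, a move by +3.3 kcal/mol. The 57 steps of its class computed alike show +2.6 kcal/mol in the median for that change, eight of ten between +1.7 kcal/mol and +3.2 kcal/mol: this step lies over the upper end of that span. A next step of this class computed alike: its barrier at B3LYP-D3(BJ)/def2-SVP plus the class's median, give or take 0.9 kcal/mol, is what to expect at B3LYP-D3(BJ)/def2-TZVP: it held in eight of ten or more of these steps. For this step too the sum came within the allowance: 20.0 kcal/mol, 0.7 kcal/mol from its barrier at B3LYP-D3(BJ)/def2-TZVP; that allowance is the span's longer side: a step can lie beyond the nearer end of the span and within the allowance; taken as it is, the barrier at B3LYP-D3(BJ)/def2-SVP misses that at B3LYP-D3(BJ)/def2-TZVP by 3.3 kcal/mol; this step is itself among the 57 steps counted.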